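`CC[C:3]#[N+:6][CH2-:7].C/[N:5]=[CH:4]/CC(F)F>>CC[C:3]1=[N:6][CH2:7][N:5](C)[C@H:4]1CC(F)F`

`[CH:3]#[N+:6][CH2-:7].C/[N:5]=[CH:4]/CC(F)F>>C[N:5]1[CH2:7][N:6]=[CH:3][C@H:4]1CC(F)F`

One class holds both reactions shown: taken from left to right as drawn, either one is a 1,3-dipolar cycloaddition of a nitrile ylide to an imine.

The ethyl member has an ethyl group on C3 and the hydrogen member has a hydrogen there, and that is the one change between the two drawings. On the left-hand side of each stand two molecules. One is a nitrile ylide: C3 is triple-bonded to N6, which bears the positive charge, and N6 is joined to C7, a methylene end with the negative charge. The other is an imine, with a methyl group on N5, a double bond from N5 to C4, and a difluoroethyl group on C4. On the right-hand side of each stands one uncharged molecule, a five-membered ring of C3, C4, N5, C7 and N6. In both members a new bond C3-C4 forms and a new bond C7-N5 forms. C4-N5 drops to a single bond, and the triple bond of the ylide stands as a double bond in the ring. On the left-hand side the changed group sits on C3, the end of the ylide opposite C7. On the right-hand side it sits on C3 again, a ring atom bonded to C4 and double-bonded to N6. In each case it stands directly on an atom whose bonds change.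

Both reaction energies are defined alike: the difference between the separate, relaxed molecules of the two sides, with the left-hand side subtracted; the reaction energies compared are electronic ones, from the single level B3LYP-D3(BJ)/def2-SVP; reactants and products keep their gas-phase structures, and the solvent model is applied to these in a single-point calculation; lower means more negative or less positive, and a lower member is named only where the two differ by more than 1.0 kcal/mol.

In the gas phase the reaction energy of the ethyl member is -65.3 kcal/mol and that of the hydrogen member -61.4 kcal/mol; the two differ by 3.9 kcal/mol, with the ethyl member the lower.

The ethyl member has a reaction energy of -63.7 kcal/mol in a conductor-like polarizable continuum model of acetonitrile, the hydrogen member one of -59.4 kcal/mol; the two differ by 4.3 kcal/mol, with the ethyl member the lower.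

The hydrogen member's reaction energy less the ethyl member's equals the energy of an exchange on paper, in which the hydrogen member's reaction runs forwards and the ethyl member's backwards.

On going from the gas phase to the conductor-like model of acetonitrile the reaction energy of the ethyl member shifts by +1.6 kcal/mol, the one of the hydrogen member by +2.0 kcal/mol; the difference was +3.9 kcal/mol and becomes +4.3 kcal/mol: a change of 0.4 kcal/mol.

The count for this class covers 41 pairs built from 41 reactions: one reaction energy shifts by 1.6 kcal/mol and a pair's difference by 0.4 kcal/mol (median sizes); in eight pairs out of ten the difference changes by 0.8 kcal/mol at most; for the 35 pairs that can be ranked in the gas phase, the ranking in the conductor-like model of acetonitrile is the same in 35, reversed in none and too close to call in none; this pair was itself counted for the class.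

In the case of one more pair from this class, carry the difference in the gas phase over unchanged; eight times out of ten the difference in the conductor-like model of acetonitrile lies within 0.8 kcal/mol of that; of the 35 ranked pairs the ranking survives in 35; for a single reaction energy the median shift is 1.6 kcal/mol: at least twice a difference's 0.4 kcal/mol; the 0.8 kcal/mol reflects how the differences scatter, not how accurate the continuum model is.

In this pair the difference changes by 0.4 kcal/mol, within the rule's 0.8 kcal/mol; and the ethyl member keeps the lower reaction energy from the gas phase to the conductor-like model of acetonitrile.

How often such an estimate holds was counted on some computed cases of the class; for further cases it may hold less often.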